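Bonds to make and break in `Clc1ccccc1[C:5](=[O:7])[CH2:8][SiH3:6]>>Clc1ccccc1[C:5]([O:7][SiH3:6])=[CH2:8]`: Si6-O7 forms, Si6-C8 breaks.

As drawn, from left to right, this step is a 1,3-shift of a silyl group from carbon to oxygen.

Reading the drawing again: the silyl group starts on C8, the methylene carbon next to the carbonyl, and ends on O7. Silicon carries three hydrogens on both sides. C5-O7 drops to a single bond and C8-C5 rises to a double bond, so C8 ends up as a terminal methylene. C5 also carries a benzene ring with a chlorine on the ring carbon next to the point of attachment, and that ring is drawn alike on both sides.

Setup, for when I come back to this: the saddle point and the minima on both sides were optimised at B3LYP-D3(BJ)/def2-SVP in the gas phase. The energies at M06-2X/6-311+G(d,p), M06-2X/6-31G(d), ωB97X-D/6-311+G(d,p) and ωB97X-D/def2-SVP are single points on those structures.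

Open questions: how high is the saddle point above the reactant? How far does that number differ from level to level? And where does the product stand against the reactant?

Energies are given in electronic energy at B3LYP-D3(BJ)/def2-SVP in the gas phase and a barrier is counted from the reactant at its lowest located minimum, unless something else is named.

Shifts next, each measured from the geometry's own level, one functional at a time. From B3LYP-D3(BJ)/def2-SVP to M06-2X/6-311+G(d,p)//B3LYP-D3(BJ)/def2-SVP the barrier, counted from the reactant at its lowest located minimum, moves by 0.1 kcal/mol: the two values count as about the same; both barriers are in electronic energy in the gas phase. Next, the other basis set with that functional: from B3LYP-D3(BJ)/def2-SVP to M06-2X/6-31G(d)//B3LYP-D3(BJ)/def2-SVP the barrier, counted from the reactant at its lowest located minimum, falls by 1.8 kcal/mol; both barriers are in electronic energy in the gas phase. Then the next functional: from B3LYP-D3(BJ)/def2-SVP to ωB97X-D/6-311+G(d,p)//B3LYP-D3(BJ)/def2-SVP the barrier, counted from the reactant at its lowest located minimum, rises by 1.4 kcal/mol; both barriers are in electronic energy in the gas phase.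

Now the barriers themselves: the barrier in electronic energy above the reactant at its lowest located minimum in the gas phase, always with the saddle point and the minima on both sides as optimised at B3LYP-D3(BJ)/def2-SVP, comes to 30.6 kcal/mol at B3LYP-D3(BJ)/def2-SVP, 30.7 kcal/mol at M06-2X/6-311+G(d,p), 28.8 kcal/mol at M06-2X/6-31G(d), 32.0 kcal/mol at ωB97X-D/6-311+G(d,p) and 31.6 kcal/mol at ωB97X-D/def2-SVP.

Last question, the two ends of the path. The geometry's own level gives a reaction energy of -4.2 kcal/mol between the reactant and the product, each at its lowest located minimum, in electronic energy at B3LYP-D3(BJ)/def2-SVP in the gas phase. The first of the single points has a reaction energy of -6.3 kcal/mol between the reactant and the product, each at its lowest located minimum, in electronic energy at M06-2X/6-311+G(d,p)//B3LYP-D3(BJ)/def2-SVP in the gas phase. Its partner with the other basis set has a reaction energy of -6.1 kcal/mol between the reactant and the product, each at its lowest located minimum, in electronic energy at M06-2X/6-31G(d)//B3LYP-D3(BJ)/def2-SVP in the gas phase. The next functional brings a reaction energy of -2.2 kcal/mol between the reactant and the product, each at its lowest located minimum, in electronic energy at ωB97X-D/6-311+G(d,p)//B3LYP-D3(BJ)/def2-SVP in the gas phase. Closing the set comes a reaction energy of -2.3 kcal/mol between the reactant and the product, each at its lowest located minimum, in electronic energy at ωB97X-D/def2-SVP//B3LYP-D3(BJ)/def2-SVP in the gas phase.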